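Start with the groups around the reacting atoms in `CC[C:5]([CH+]/[CH:3]=[CH:2]/C(F)(F)F)=[CH2:4]>>CC[C+:5]1C=[CH:3][C@@H:2](C(F)(F)F)[CH2:4]1`. C2 carries the trifluoromethyl group and one hydrogen. C3, its double-bond partner, carries one hydrogen, and that double bond is drawn trans. Next to C3 sits an unlabelled carbon with one hydrogen, and the formal positive charge is drawn on it. On its other side that carbon is joined to C5, which carries the ethyl group and a double bond to C4. C4 is a methylene end with two hydrogens and nothing else on it. Stripped down, the reactant `[CH2:4]=[C:5]([CH+]/[CH:3]=[CH:2]/C(F)(F)F)CC` is an open cation on a chain of five carbons, running from C4 through C5, the charged carbon and C3 to C2, with the ethyl group on the chain and the trifluoromethyl group on one end.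

As drawn, from left to right, this step is a 4 pi electrocyclic ring closure of a pentadienyl cation.

The two chain ends are the atoms to watch: C4 and C2 are joined, so a ring closes. C4-C2 forms, and it is the one new bond of the step. C4-C5 drops to a single bond. C3-C2 drops to a single bond. The unlabelled carbon keeps its bonds to C3 and C5 throughout.

The product `CC[C+:5]1C=[CH:3][C@@H:2](C(F)(F)F)[CH2:4]1` is a five-membered carbocycle. In it C2 is a stereocentre, drawn with one configuration, and bears the trifluoromethyl group, one hydrogen, C3 and C4. C4 is now a ring methylene. C5 bears the ethyl group and the formal positive charge, and the ring double bond joins C3 to the unlabelled carbon.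

Barriers from the reactant at its lowest located minimum, in electronic energy, in the gas phase, on geometries optimised at B3LYP-D3(BJ)/def2-SVP. From B3LYP-D3(BJ)/def2-SVP to B3LYP-D3(BJ)/def2-TZVP this step's barrier goes from 9.8 kcal/mol to 10.3 kcal/mol: by +0.5 kcal/mol. Of its class 188 steps are computed alike: for them that move has a median of 0.0 kcal/mol, and eight of ten lie between -0.8 kcal/mol and +0.4 kcal/mol: this step lies over the upper end of that span. A small median move, 0.0 kcal/mol: what counts on a next step of this class computed alike is the allowance, 0.8 kcal/mol around the barrier at B3LYP-D3(BJ)/def2-SVP with the median added: it held in eight of ten or more of these steps. For this step too the sum came within the allowance: 9.8 kcal/mol, 0.5 kcal/mol from its barrier at B3LYP-D3(BJ)/def2-TZVP; that allowance is the span's longer side: a step can lie beyond the nearer end of the span and within the allowance; with nothing added the two barriers lie 0.5 kcal/mol apart; this step is itself among the 188 steps counted.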